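How much does the computed barrier of this step depend on the kind of calculation, and what should I allow for on a next step of its class?

Let us start with the reaction as drawn: `C[BH-:5](C)[O+:2]=[C:6](C1CC1)C1CC1>>C[B:5](C)[O:2][CH:6](C1CC1)C1CC1`. The step drawn here, read from left to right, is a hydride shift from boron to carbon in the Lewis adduct of a borane and a carbonyl compound.

Take the left side one reacting atom at a time. B5 carries two methyl groups, H5 and O2, four substituents in all, and it bears the formal negative charge. O2 stands between B5 and C6, bears the formal positive charge, and is joined to C6 by a double bond. C6 carries two cyclopropyl groups beside O2, and it has no hydrogen on the left side. Each cyclopropyl group is a three-membered ring of carbon atoms, attached through one ring carbon.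

Now the changes. B5 and C6 are both joined to O2, and H5 starts on the one and ends on the other. H5-C6 forms, and B5-H5 breaks in the same step. C6-O2 drops to a single bond. B5-O2 is drawn as a single bond on both sides of the arrow. The methyl groups and the cyclopropyl rings are drawn unchanged.

What is new in the product is the H5-C6 bond: C6 now bears the former H5, O2 and both cyclopropyl groups on four single bonds, B5 bears three substituents, its two methyl groups and O2, and no atom carries a formal charge.

Gas phase, electronic energies, barriers from the reactant at its lowest located minimum; the geometries come from B3LYP-D3(BJ)/def2-SVP. Between B3LYP-D3(BJ)/def2-SVP and B3LYP-D3(BJ)/def2-TZVP this step's barrier moves by +0.1 kcal/mol: from 15.6 kcal/mol to 15.7 kcal/mol. Among the 120 steps of its class computed alike the median move is -0.8 kcal/mol; between -1.4 kcal/mol and -0.3 kcal/mol lie eight of ten: this step lies over the upper end of that span. Add the class's median to a barrier at B3LYP-D3(BJ)/def2-SVP: in eight of ten or more of these steps the sum lay within 0.6 kcal/mol of the barrier at B3LYP-D3(BJ)/def2-TZVP; on a next step of the class allow for as much. This step's own sum, 14.8 kcal/mol, misses its barrier at B3LYP-D3(BJ)/def2-TZVP by 0.9 kcal/mol: more than the allowance; taken as it is, the barrier at B3LYP-D3(BJ)/def2-SVP misses that at B3LYP-D3(BJ)/def2-TZVP by 0.1 kcal/mol; this step is itself among the 120 steps counted.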